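How high is the barrier for `c1(OC)c(NC(=O)/[CH:7]=[CH:8]/CCC)cc2c(N3CCCc4c3cccc4)ncnc2c1.[CH:2]1=[CH:4][CH:5]=[CH:6]C1>>c1nc2c(c(N3CCCc4ccccc34)n1)cc(c(OC)c2)NC([C@@H:7]1[C@@H:2]2[CH:4]=[CH:5][C@@H:6](C2)[C@H:8]1CCC)=O`, and what does the transition state look like?

Begin with the groups on the reacting atoms. In the substrate `[CH:7](/C(Nc1c(cc2ncnc(N3CCCc4c3cccc4)c2c1)OC)=O)=[CH:8]\CCC`, the alkene carbon C8 carries a propyl chain. Its neighbour C7 carries the amide carbonyl, and the amide nitrogen sits on a fused ring system. The cyclopentadiene `[CH:5]1[CH:4]=[CH:2]C[CH:6]=1` is a ring of five carbons. Its diene ends, C6 and C2, are both bonded to the ring's methylene carbon.

Between the reactants and the product, the new bonds C8-C6 and C7-C2 form. C8-C7, C6-C5 and C4-C2 each drop to a single bond, and C5-C4 becomes a double bond. In kind, the step is a Diels-Alder reaction.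

The forecaster was given the structures, the changing bonds, the method and the questions, and no number. The forecaster reasoned that the amide would be only a moderate acceptor. It argued that nitrogen donation into the carbonyl would compete with the carbonyl's pull on the alkene. It expected the propyl group to donate slightly into the alkene. It concluded that this alkene should react less readily than a simple acrylic ester. The forecaster judged that the partners would lose some dispersion attraction at the transition state, and it expected the barrier to pay that back.

The forecaster reasoned that the carbonyl would polarise the alkene. It expected C8 to be the more electrophilic end, and it expected C8-C6 to be the shorter forming bond. It thought that the propyl group at C8 would reduce that electrophilicity and narrow the gap between the two bonds. The energies and coordinates rest on OrbMol v2, a neural network potential. The potential mimics ωB97M-V with def2-TZVPD. Energies and geometries both include a correction from a small network trained on like steps at the potential's target DFT level.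

Now the saddle point itself. The transition state shows C8-C6 measuring 2.08 Å and C7-C2 at 2.32 Å. The guess of 2.16 Å for C8-C6 lay 0.08 Å too long. The guess of 2.30 Å for C7-C2 proved 0.02 Å too short.

GFN2-xTB gave both the charges and the Wiberg bond orders. The forming bonds have a bond order of 0.41 for C8-C6 at the transition state and a bond order of 0.27 for C7-C2. Between the alkene carbons stands a bond order of 1.44 for C8-C7. The diene carbons show a bond order of 1.43 for C6-C5, a bond order of 1.40 for C5-C4 and a bond order of 1.49 for C4-C2.

Which partner gives charge? The cyclopentadiene has given up electron density at the transition state, and the substrate has taken up electron density at the saddle point.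

How high is the step, then? For the energies, counting starts at the two partners' complex, in gas-phase electronic energy. The computation finds a barrier of 20.5 kcal/mol. The blind forecast of 23.0 kcal/mol for the barrier lay 2.5 kcal/mol too high. On the product side stands a reaction energy of -20.9 kcal/mol between the path's two minima. A single arrangement and conformer of the partners was followed, and a lower one may exist. The carbonyl group on the alkene lies under the diene (endo), and the other approach is not told here.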